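Look first at the bonds in this step, a chromanone ketone meeting an iron pincer hydride: `Clc1ccc(C[C@H]2COc3cc(Cl)cc(Cl)c3[C:6]2=[O:1])cc1.[FeH2:9]<-1<-2(<-[C-]#[O+])<-[P:4](C(C)C)(CC[NH:3]1CC[P:2]2(C(C)C)C(C)C)C(C)C>>[FeH+:9]<-1<-2(<-[C-]#[O+])<-[NH:3](CC[P:2]2(C(C)C)C(C)C)CC[P:4]1(C(C)C)C(C)C.Clc1ccc(C[C@H]2COc3cc(Cl)cc(Cl)c3[C@H:6]2[O-:1])cc1`. As the drawing has it, C6-H9a forms, and Fe9-H9a breaks. What happens here is the shift of a hydride from a pincer complex of iron to a carbonyl group, as far as the ion pair. The ligands on Fe9 at the start include carbon monoxide and an amine pincer with two diisopropylphosphino arms. Fe9 also carries H9a and H9b as hydrides, and H3 sits on N3. In the chromanone, C6-O1 is the ketone, its ring is fused to a benzene ring bearing chlorines, and a chlorobenzyl group sits on the carbon beside C6. At the start the two drawn molecules make up a single complex. OrbMol v2 (a neural network potential) gave energies and geometries. All three points were calculated with paired spins, as a singlet.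

The forecaster had the drawing, the kind of step, the method and a note on the starting form, but no number. The forecaster judged H9a quite hydridic, with a strongly donating partner across the metal, most likely H9b or the carbon monoxide (it was probably wrong to count carbon monoxide, chiefly a π acceptor, as strongly donating), and it reasoned that the rigid metal delivered H9a outer-sphere without the ketone needing to touch iron. It expected H3, next to H9a, to hydrogen-bond to O1 as negative charge built, giving a bifunctional geometry even with H3 staying on N3. It judged the ketone activated by the electron-withdrawing chlorines and the inductive pull of the ring oxygen, although that oxygen also donated somewhat through the ring. It reasoned that the chlorine beside the carbonyl crowded it and the benzyl group shielded it, which added some strain and raised the barrier modestly. It held that separating charge in the gas phase was costly, but it expected a tightly held pair, the alkoxide helped by the electron-poor aryl ring and a strong hydrogen bond from H3, with the cationic iron attracted to O1, and it settled on a mildly uphill step. From that uphill step it reasoned that the top of the barrier came somewhat late, with Fe9-H9a stretched.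

OrbMol v2 aims to copy ωB97M-V/def2-TZVPD; a small network trained at that level on similar steps corrected its electronic energies. Zero-point energy is not part of the electronic energies, while a hydrogen moves in this step. The scale is gas-phase electronic energy, from the starting minimum. The step takes a climb of 11.4 kcal/mol to the saddle point. The barrier starts from one conformer and arrangement of the partners, and a lower one may exist. The step ends 9.0 kcal/mol above its start. One barrier of the step, forward or back, lies near the error of the method. The guess for the barrier, 11.0 kcal/mol, ended up 0.4 kcal/mol too low. The guess of 5.0 kcal/mol for end minus start came out 4.0 kcal/mol too low.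

Now the geometry. C6-H9a is 1.60 Å at the top of the barrier, and at the top of the barrier Fe9-H9a measures 1.68 Å. For C6-H9a at the saddle point the guess, 1.60 Å, equals what was computed. The forecast of 1.70 Å for Fe9-H9a in the transition state lay 0.02 Å too long. N3-H3 is 1.03 Å at the top of the barrier, and O1···H3 is 1.91 Å at the top of the barrier. At the top of the barrier O1-C6 is 1.25 Å. Fe9-H9b stands at 1.52 Å at the top of the barrier, and Fe9-N3 is 2.06 Å at the top of the barrier. Fe9-P4 reads 2.24 Å at the top of the barrier, and at the top of the barrier Fe9-P2 reads 2.22 Å. H3 stays on N3, and at the end it holds O1 in an ion pair, and its own move was not followed. It is not drawn, but at the end H9a is still held by Fe9 as well. No bond lengths are given for the start and the end, as too few were checked. Only this step of the cycle was calculated.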